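`C[C:7](C)=[N+:4]=[N-:2].CS(=O)(=O)/[CH:9]=[CH:1]/C`

Start with what is drawn. Both reactions use `C[C:7](C)=[N+:4]=[N-:2]`, in which C7 carries two methyl groups and stands at one end of the chain C7, N4, N2. The other partner is an alkene with a methyl group on C1 in both cases. In `CS(=O)(=O)/[CH:9]=[CH:1]/C`, C9 carries the methylsulfonyl group; in `C/[CH:9]=[CH:1]/C`, it carries a methyl group. Call them the methylsulfonyl member and the methyl member. That is the one change, and it sits directly on an atom that gains a bond: C7-C9 forms at C9, and N2-C1 forms at the neighbouring carbon. C7-N4 drops to a single bond, and C9-C1 drops to a single bond. Each product is a ring of five atoms: C7, N4, N2, C1 and C9.

What does swapping the methyl group for the methylsulfonyl group do to the barrier? And what happens to each new bond at the transition state?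

For the energies, barriers are counted from the separated molecules; unless something else is named they are given in electronic energy, in the gas phase, at ωB97M-V/def2-TZVP//B3LYP-D3(BJ)/def2-SVP. In the calculation, from the methyl member to the methylsulfonyl member the barrier in electronic energy above the separated molecules at ωB97M-V/def2-TZVP//B3LYP-D3(BJ)/def2-SVP in the gas phase goes down by 9.8 kcal/mol, from 15.3 kcal/mol to 5.5 kcal/mol. For comparison, the barrier in electronic energy above the separated molecules at B3LYP-D3(BJ)/def2-SVP in the gas phase for the methylsulfonyl member, -0.8 kcal/mol, is lower than that for the methyl member, 12.2 kcal/mol.

Now to the transition state of each member. The methylsulfonyl member shows lengths of 2.33 Å for C7-C9 and 2.12 Å for N2-C1 at the transition state of the methylsulfonyl member, and the methyl member has lengths of 2.30 Å for C7-C9 and 2.25 Å for N2-C1 at the transition state of the methyl member. To judge how far each bond has come, bond orders are Wiberg bond orders in the IAO basis, at B3LYP-D3(BJ)/def2-SVP. The bond to ask about is C7-C9, the new bond at the carbon holding the changed group. As computed, the two members are about the same in the C7-C9 distance, the mean share of their change in bond order that the two forming bonds have made and the synchronicity, all at the transition state.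

The other new bond, N2-C1, closes at the neighbouring carbon. In the optimised structures, N2-C1 at the transition state of the methylsulfonyl member, 2.12 Å, is shorter than that bond at the transition state of the methyl member, 2.25 Å. Which of the two new bonds has come further in the methyl member? At the transition state of the methyl member, C7-C9 and N2-C1 are about equally far along. As for the position of the transition state on the path, the transition state is early in both members.

Where does each step end? By the calculation, the reaction energy in electronic energy between the separate, relaxed molecules of the two sides at ωB97M-V/def2-TZVP//B3LYP-D3(BJ)/def2-SVP in the gas phase for the methyl member, -42.9 kcal/mol, and that for the methylsulfonyl member, -43.4 kcal/mol, are about the same.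

Does the N2-C1 distance at the transition state go along with the barrier here?

In this pair the lower barrier in electronic energy above the separated molecules at ωB97M-V/def2-TZVP//B3LYP-D3(BJ)/def2-SVP in the gas phase goes with the shorter N2-C1 distance at the transition state.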